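`[CH:4]#[N+:9][S-:8].COC(=O)[CH:5]=[CH2:7]>>COC(=O)[C@H:5]1[S:8][N:9]=[CH:4][CH2:7]1`

`c1ccc([C:4]#[N+:9][S-:8])cc1.COC(=O)[CH:5]=[CH2:7]>>COC(=O)[C@H:5]1[S:8][N:9]=[C:4](c2ccccc2)[CH2:7]1`

One class holds both reactions shown: taken from left to right as drawn, either one is a 1,3-dipolar cycloaddition of a nitrile sulfide to an alkene.

One group separates the two reactions: C4 carries a hydrogen atom in the hydrogen member and a phenyl group in the phenyl member. Two molecules stand on the left-hand side of each reaction. One is the nitrile sulfide, a chain of the three atoms C4, N9 and S8, with a triple bond between C4 and N9, S8 singly bonded to N9, a formal positive charge on N9 and a formal negative charge on S8. The other is an alkene with a double bond between C5 and C7, a methyl ester group on C5 and a methylene end at C7. One molecule stands on the right-hand side: a five-membered ring of S8, N9, C4, C7 and C5, with no formal charges. In both members, two bonds form, C4-C7 and S8-C5, and they close this ring. No bond breaks as drawn. C7-C5 drops to a single bond, and C4-N9, a triple bond on the left-hand side, is a double bond on the right-hand side. The changed group sits directly on C4, an atom whose bonds change, on both sides: on the left-hand side C4 bears it beside the triple bond to N9, and on the right-hand side beside the double bond to N9 and the new bond to C7. The phenyl group is attached through one ring carbon, and its other five ring carbons lie further off.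

Right-hand side less left-hand side, taken between the separate, relaxed molecules of the two sides: that is either member's reaction energy; at neither level is a structure relaxed again: reactants and products stand as optimised at B3LYP-D3(BJ)/def2-SVP; the four reaction energies are electronic energies, computed for the gas phase; a difference of 1.0 kcal/mol or less is too close to call; above that, the lower reaction energy is the more negative or less positive one. At B3LYP-D3(BJ)/def2-SVP the reaction energy of the hydrogen member is -46.2 kcal/mol and that of the phenyl member -43.7 kcal/mol: the hydrogen member is lower in reaction energy by 2.5 kcal/mol. The hydrogen member has a reaction energy of -43.8 kcal/mol at B3LYP-D3(BJ)/def2-TZVP, the phenyl member one of -40.3 kcal/mol, so that the hydrogen member lies 3.5 kcal/mol lower. Run the phenyl member's reaction forwards and the hydrogen member's backwards, on paper: the energy of that exchange is the phenyl member's reaction energy less the hydrogen member's. The step from B3LYP-D3(BJ)/def2-SVP to B3LYP-D3(BJ)/def2-TZVP changes the reaction energy of the hydrogen member by +2.4 kcal/mol and that of the phenyl member by +3.4 kcal/mol; the difference reads +2.5 kcal/mol at B3LYP-D3(BJ)/def2-SVP and +3.5 kcal/mol at B3LYP-D3(BJ)/def2-TZVP and so changes by 1.0 kcal/mol. Within the class (1,143 counted pairs from 638 reactions), by size, reaction energies shift by 3.6 kcal/mol in the median and differences change by 0.5 kcal/mol; eight in ten differences change by no more than 1.1 kcal/mol; a lower member is named at B3LYP-D3(BJ)/def2-SVP in 887 pairs; at B3LYP-D3(BJ)/def2-TZVP that member stays lower in 827, gives way in none, and the call is too close in 60; this pair was itself counted for the class. In the case of one more pair from this class, take the difference at B3LYP-D3(BJ)/def2-TZVP to be its value at B3LYP-D3(BJ)/def2-SVP: within 1.1 kcal/mol of that value eight times out of ten; the lower member stays the lower in 827 of 887 pairs that can be ranked; single reaction energies are shifted at least twice as much, 3.6 kcal/mol against 0.5 kcal/mol in the median; what is measured is the change of level, not the error of either level. This pair: a change of 1.0 kcal/mol in the difference, within the 1.1 kcal/mol that covers eight pairs in ten; the ranking is the same both times: the hydrogen member lies lower at B3LYP-D3(BJ)/def2-SVP and at B3LYP-D3(BJ)/def2-TZVP.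

How often such an estimate holds was counted on some computed cases of the class; for further cases it may hold less often.

B3LYP-D3(BJ)/def2-TZVP puts the reaction energies too high: on the same geometries ωB97M-V/def2-TZVP gives -53.1 kcal/mol for the hydrogen member and -51.4 kcal/mol for the phenyl member.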